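At the reactant end of the path two molecules lie side by side: methanol, `[OH:7][CH3:4]`, and the amide `CC(C)[C:8](N)=[O:6]`. In methanol, H7 is bonded to O7 and H4 is one of the hydrogens on C4. In the amide, C8 carries the isopropyl group and the amino group and is doubly bonded to O6.

What has to happen is read off the products, `[O:7]=[CH2:4]` and `CC(C)[CH:8](N)[OH:6]`. Two hydrogens leave methanol and arrive on the carbonyl group. C4-H4 breaks and C8-H4 forms, which moves H4 from carbon to carbon. O7-H7 breaks and O6-H7 forms, which moves H7 from oxygen to oxygen. In the same step C4-O7 rises to a double bond and C8-O6 drops to a single bond. What remains of methanol is formaldehyde, and the amide has become a carbon bearing an amino group, a hydroxyl group and a hydrogen.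

Counting round the reacting atoms gives C4, H4, C8, O6, H7 and O7, a ring of six atoms at the transition state.

Three questions are open. Do the bond changes come in one go or in several episodes? Where in the stretch of bond changes does the transition state lie, and how do the two hydrogen transfers compare there? How high is the barrier?

Two conventions are needed for what comes next. For how far a bond has changed, bond orders are Wiberg bond orders in the IAO basis. For the energies, the level is B3LYP-D3(BJ)/def2-SVP in the gas phase and the energies are given in electronic energy, unless something else is named; a barrier is counted from the complex of the two partners.

The shape of the path is the first thing to settle. According to the calculation, along the path the bonds change in one stage.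

Now the place of the saddle point. On the computed path, the transition state comes at 41% of the stretch of the path in which the bonds change. Judged by how far the bond changes have come, the transition state is central.

At that place both hydrogens are worth looking at, each between the atom it leaves and the atom it joins. The computed structure there is this one: 41% into the stretch of the path in which the bonds change, the electronic energy at B3LYP-D3(BJ)/def2-SVP in the gas phase stands at 47.6 kcal/mol above the complex of the two partners; C8-H4 is 1.33 Å long (bond order 0.48), O6-H7 is 1.08 Å long (0.58), C4-H4 is 1.36 Å long (0.45), O7-H7 is 1.36 Å long (0.29).

How do the two transfers stand against each other at the saddle point? For H7, caught between the two oxygens, at the transition state, O6-H7 and O7-H7 are about equally far along. For H4, caught between the two carbons, at the transition state, C4-H4 and C8-H4 are about equally far along. Setting the oxygen side against the new bond at carbon, at the transition state, O6-H7 is further along than C8-H4, and at the transition state, O7-H7 is further along than C8-H4.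

The height of the barrier comes next. The path's own top corresponds to a 47.6 kcal/mol barrier in electronic energy above the complex of the two partners at B3LYP-D3(BJ)/def2-SVP in the gas phase. A second treatment of the energy on the same geometry yields a 51.2 kcal/mol barrier in electronic energy above the complex of the two partners at ωB97M-V/def2-TZVP//B3LYP-D3(BJ)/def2-SVP in the gas phase.

What is left to look at is the product end of the path. The things to check are the distances from H4 and H7 back to the atoms they came from, and the energy at which the path arrives. Close to the end of the stretch the optimised path has the following arrangement: 98% into the stretch of the path in which the bonds change, the electronic energy at B3LYP-D3(BJ)/def2-SVP in the gas phase stands at 37.9 kcal/mol above the complex of the two partners; C8-H4 is 1.12 Å long (bond order 0.85), O6-H7 is 0.98 Å long (0.79), C4-H4 is 1.86 Å long (0.07), O7-H7 is 1.79 Å long (0.07).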